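Look first at what sits on the reacting atoms in `CC(C)/[CH:5]=[S+:6]/[O-:9].c1cc([CH:4]=[CH2:1])cs1>>CC(C)[C@@H:5]1[S:6][O:9][C@H:4](c2ccsc2)[CH2:1]1`: C5 carries an isopropyl group and one hydrogen, C4 carries a thiophene ring, and C1 is a bare methylene end.

As drawn, from left to right, this step is a 1,3-dipolar cycloaddition of a sulfine (a thiocarbonyl oxide) to an alkene.

This sulfine has two forms, and this step starts from the one with the larger group on carbon across from the oxygen; its barrier and reaction energy count from that form alone.

What is each molecule? The sulfine is `CC(C)/[CH:5]=[S+:6]/[O-:9]`: C5 is double-bonded to S6, which has a formal positive charge, and O9 on S6 has a formal negative charge. The alkene is `[CH2:1]=[CH:4]c1ccsc1`, a vinyl group at the beta position of thiophene, with its double bond between C4 and C1.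

Which bonds are new? C5-C1 forms, joining the carbon with the isopropyl group to the methylene end. O9-C4 forms, placing the oxygen on the carbon with the thiophene ring.

What happens to the double bonds? C5-S6 drops to a single bond, and C1-C4 drops to a single bond.

What comes out? The product is `CC(C)[C@H:5]1[CH2:1][C@@H:4](c2ccsc2)[O:9][S:6]1`, a five-membered ring of C5, S6, O9, C4 and C1, with no formal charges and with C4 and C5 as stereocentres.

A solvent model enters by single points alone, on the geometries optimised in the gas phase; every barrier is taken from the separated molecules; the barriers told here are electronic energies, all at B3LYP-D3(BJ)/def2-SVP.

This step has a barrier of 3.0 kcal/mol in the gas phase and one of 3.3 kcal/mol in a conductor-like polarizable continuum model of toluene; the shift with the change of medium is +0.3 kcal/mol.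

With 492 steps of this class counted, this change of medium moves the barrier by +1.3 kcal/mol in the median; +0.7 kcal/mol to +1.9 kcal/mol covers eight of ten steps; this step is one of the counted; it lies below that span.

Where a further step of this class comes in, the estimate of the barrier in the conductor-like model of toluene is the value in the gas phase plus 1.3 kcal/mol; the margin that goes with the estimate is 0.6 kcal/mol, the span's greatest distance from the median; the margin is on the shift alone, not on how true the continuum model is.

Worked through for this step, 3.0 kcal/mol plus 1.3 kcal/mol equals 4.3 kcal/mol; the calculation in the conductor-like model of toluene gives 3.3 kcal/mol, and that leaves 1.0 kcal/mol, outside the margin; with nothing added the gap would be 0.3 kcal/mol: on this step the rule does worse than leaving the barrier as it is. A basis as small as def2-SVP describes oxidised sulfur poorly. On the same geometries the more reliable ωB97M-V/def2-TZVP gives this step a gas-phase barrier of 14.4 kcal/mol.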